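Student: What happens, bond by bond, in `COC(=O)[C:9]#[N+:2][S-:8].COC(=O)[C:7](C1CC1)=[O:6]>>COC(=O)[C:9]1=[N:2][S:8][C@:7](C(=O)OC)(C2CC2)[O:6]1`?

Tutor: Two bonds form, C9-O6 and S8-C7. O6-C7 drops to a single bond, and C9-N2 drops to a double bond. The product holds a five-membered ring. The step drawn here, read from left to right, is a 1,3-dipolar cycloaddition of a nitrile sulfide to a carbonyl group. Partner A is `COC(=O)[C:9]#[N+:2][S-:8]`, which bears N2, S8 and C9, and partner B is `COC(=O)[C:7](=[O:6])C1CC1`, which bears O6 and C7. In partner A, N2 stands between C9 and S8, so the two ends of that chain take up the carbonyl group of partner B: C9 bonds to O6, and S8 bonds to C7. C9 carries an ester group, while C7 carries an ester group and a cyclopropyl group.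

Does the change pass through one saddle point or several? Along the path the bonds change in one stage, and the transition state has a single imaginary frequency of 332i cm-1. How long are the new bonds there? The optimised structure has C9-O6 at 1.90 Å and S8-C7 at 2.75 Å at the transition state. The finished ring has C9-O6 at 1.36 Å at the product end of the path and S8-C7 at 1.91 Å.

How far have those bonds come? The charges are IAO charges and the bond orders are of Wiberg's kind, in the IAO basis, at B3LYP-D3(BJ)/def2-SVP. The saddle point carries a bond order of 0.34 for C9-O6 at the transition state and a bond order of 0.25 for S8-C7. On average the two forming bonds stand at 30% of their change in bond order, and this is an early transition state.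

Which partner gives electrons? Partner A has given up 0.07 e of charge at the transition state, and partner B has taken up 0.07 e of charge at the transition state.

Now the energies. Unless something else is named, an energy here is an electronic energy at ωB97M-V/def2-TZVP on geometries from B3LYP-D3(BJ)/def2-SVP in the gas phase and a barrier is counted from the complex of the two partners. For the frontier orbitals, the gap from the HOMO of partner A to the LUMO of partner B at B3LYP-D3(BJ)/def2-SVP, 4.5 eV, and the gap from the HOMO of partner B to the LUMO of partner A at B3LYP-D3(BJ)/def2-SVP, 4.6 eV, are about the same. What does it cost to bend each partner into shape? The electronic distortion energy of partner A at B3LYP-D3(BJ)/def2-SVP in the gas phase, 16.3 kcal/mol, is larger than that of partner B, 3.9 kcal/mol. What do the two bent partners feel from each other? The calculation finds an electronic interaction energy of -19.8 kcal/mol between the two distorted partners at the transition state at B3LYP-D3(BJ)/def2-SVP in the gas phase.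

How high is the step itself? The climb comes out as a barrier of 13.0 kcal/mol above the complex of the two partners, in electronic energy at ωB97M-V/def2-TZVP//B3LYP-D3(BJ)/def2-SVP in the gas phase. And where does it end? The step finishes with a reaction energy of -31.3 kcal/mol between the minima at the two ends of the path, in electronic energy at ωB97M-V/def2-TZVP//B3LYP-D3(BJ)/def2-SVP in the gas phase.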